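What could the forecaster see, and what could it not? It was given the structures, the bonds that change, the level, the medium and the questions to answer. It was given no energy, no distance and no bond order from the calculation. The step as drawn is `C[C:8](=O)[O:9]/[CH:6]=[N:4]/C1CCC1>>C[C:8](=O)[N:4](C1CCC1)[CH:6]=[O:9]`.

As drawn, from left to right, this step is a Mumm rearrangement.

What can be read off the drawing? On the left, C8 carries a methyl group and a carbonyl oxygen and is bonded to O9. O9 sits on C6, and C6 is double-bonded to N4, which bears the cyclobutyl ring. Going to the right, N4-C8 forms, O9-C8 breaks, C6-O9 rises to a double bond and C6-N4 drops to a single bond. Three things have to be known: how high the barrier is, how long the two changing bonds are at the saddle point, and where that saddle point lies between the two ends.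

The forecaster pictured N4 swinging toward C8 and offering its lone pair to the carbonyl. It reasoned that the two atoms would have to meet in a cramped cyclic transition state, since only C6 and O9 lay between them. It argued that such a ring should force poor overlap between the lone pair and the carbonyl pi star orbital, and that the barrier should therefore stand high. The forecaster thought that the new amide-type carbon-nitrogen bond and the formyl carbon-oxygen double bond would be worth more than an imine plus an ester linkage. It reasoned that this driving force would pull the barrier down somewhat. The forecaster concluded with one figure for the barrier. It expected N4-C8 to be somewhat long at the transition state, because an imine nitrogen would be approaching a trigonal carbon at a cramped angle. It expected O9-C8 to be stretched and clearly weakened but not yet released. It judged that each of the two bonds would stand midway through its change, and that the transition state would be central.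

How high is the climb, then? A number needs its terms: the level is ωB97M-V/def2-TZVP//B3LYP-D3(BJ)/def2-SVP in the gas phase and the energies are given in electronic energy, unless something else is named; a barrier is counted from the reactant at its lowest located minimum. The step as a whole comes with a -13.7 kcal/mol reaction energy in electronic energy between the separate, relaxed molecules of the two sides at ωB97M-V/def2-TZVP//B3LYP-D3(BJ)/def2-SVP in the gas phase. For the climb itself, the calculation arrives at a barrier in electronic energy above the reactant at its lowest located minimum at ωB97M-V/def2-TZVP//B3LYP-D3(BJ)/def2-SVP in the gas phase that comes to 25.1 kcal/mol. The blind forecast of 30.0 kcal/mol for the barrier in electronic energy above the reactant at its lowest located minimum at ωB97M-V/def2-TZVP//B3LYP-D3(BJ)/def2-SVP in the gas phase lies 4.9 kcal/mol over the calculated value.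

What do the distances say? Two of them frame the new bond: an N4-C8 distance of 1.42 Å at the product end of the path and an N4-C8 distance of 1.93 Å at the transition state. The forecast of 1.95 Å for N4-C8 is 0.02 Å longer than the calculated value and counts as a hit. The oxygen side has its own pair: an O9-C8 distance of 1.40 Å at the reactant end of the path and an O9-C8 distance of 1.80 Å at the transition state. At the oxygen end, the forecast of 1.75 Å for O9-C8 is 0.05 Å shorter than the calculated value and counts as a hit.

Distances give the geometry, but how far has each bond changed, and where has the charge gone? Here by bond order is meant the Wiberg bond order in the IAO basis, by charge the IAO charge, at B3LYP-D3(BJ)/def2-SVP. The calculation assigns N4 with a charge of -0.33 e at the reactant end of the path beside N4 with a charge of -0.29 e at the transition state. The oxygen on the other side of the ring of atoms has O9 with a charge of -0.32 e at the reactant end of the path and O9 with a charge of -0.43 e at the transition state. The acyl carbon has C8 with a charge of 0.53 e at the reactant end of the path and C8 with a charge of 0.50 e at the transition state.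

The bonds under change carry an N4-C8 bond order of 0.41 and an O9-C8 bond order of 0.45. The two bonds around C6 stand at a C6-O9 bond order of 1.34 and a C6-N4 bond order of 1.58. Set against the two ends of the path, N4-C8 has made 38% of its change in bond order, and O9-C8 has made 54% of its change in bond order. On average the two forming and breaking bonds stand at 46% of their change in bond order, with a synchronicity of 0.82 at the transition state. The blind forecast that the transition state would be central holds: this is a central transition state.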